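Fluorine sits directly on one reacting carbon, and a carbon carrying two methoxy groups stands next to another, in `O=[C:5]=[CH:4]F.COC(OC)[CH:3]=[O:9]>>COC(OC)[C@@H:3]1[C@@H:4](F)[C:5](=O)[O:9]1`. As drawn, from left to right, this step is a [2+2] cycloaddition of a ketene with a carbonyl compound to a beta-lactone.

The left-hand molecule, `O=[C:5]=[CH:4]F`, is fluoroketene. Its C5 is the central ketene carbon, with a double bond to its own oxygen and a double bond to C4. C4 carries the fluorine and one hydrogen. The partner, `COC(OC)[CH:3]=[O:9]`, is an aldehyde. Its carbonyl carbon C3 carries one hydrogen and the carbon with the two methoxy groups, and its carbonyl oxygen is O9. The methoxy groups stand one carbon away from C3, and none of their bonds changes in the drawing.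

Two bonds form. C4-C3 joins the fluorine-bearing ketene carbon to the aldehyde carbon, and C5-O9 joins the central ketene carbon to the aldehyde oxygen. C4-C5 drops to a single bond, and C3-O9 drops to a single bond. The oxygen on C5 takes no new partner: its double bond to C5 stands on both sides of the arrow.

The product has a new four-membered ring of C3, C4, C5 and O9. C5 is now a ring carbonyl carbon, C4 bears fluorine and hydrogen, and C3 bears hydrogen and the carbon with the two methoxy groups. C3 and C4 are stereocentres as drawn, and `COC(OC)[C@H]1OC(=O)[C@@H]1F` fixes one configuration at each.

The geometries come from B3LYP-D3(BJ)/def2-SVP; the barriers, electronic energies in the gas phase, count from the separated molecules. Between M06-2X/def2-TZVP and ωB97M-V/def2-TZVP this step's barrier moves by -1.2 kcal/mol: from 13.3 kcal/mol to 12.1 kcal/mol. In its class, 357 steps computed alike, the same change comes to -0.9 kcal/mol in the median and to between -1.3 kcal/mol and 0.0 kcal/mol in eight of ten: this step lies inside that span. What to allow for on a next step of this class computed alike: 0.9 kcal/mol around the barrier at M06-2X/def2-TZVP with the class's median added, as in eight of ten or more of these steps. On this step itself 13.3 kcal/mol with the median added gives 12.4 kcal/mol, 0.3 kcal/mol from the 12.1 kcal/mol at ωB97M-V/def2-TZVP: within that allowance.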